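Look first at what sits on the reacting atoms of `N#C[C:4]1=[CH:1][CH:5]=[CH:3]CC1` and `CC(=O)[C:9]#[CH:2]`. You find the cyano group on C4, a ring carbon at one end of the two double bonds. At the other end, C3 carries a hydrogen. In the second molecule, C9 carries the acetyl group and C2 carries a hydrogen. What joins to what? The step as drawn is `N#C[C:4]1=[CH:1][CH:5]=[CH:3]CC1.CC(=O)[C:9]#[CH:2]>>CC(=O)[C:9]1=[CH:2][C@H:3]2CC[C@:4]1(C#N)[CH:1]=[CH:5]2`. C4-C9 forms and C3-C2 forms. C1-C5 rises to a double bond, C4-C1 drops to a single bond, C5-C3 drops to a single bond, and C9-C2 drops from a triple to a double bond.

The step drawn here, read from left to right, is a Diels-Alder reaction with an alkyne as the dienophile. Turning an acyl group about its bond to the alkyne carbon can give more than one saddle point, and only one of them is given here, so its barrier is not shown to be the lowest; in a check of twelve reactions of ester and ketone alkynes (b3lyp-d3bj with def2-svp, three starts each, one group turned) two or three were found, the next about as high as the lowest on ten.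

How high should the barrier be? Imagine you have the structures alone. The forecaster reasoned that the acetyl group pulled electron density out of the triple bond. It reasoned that a locked ring paid no conformational price. The forecaster judged that these two points would make the addition fairly easy. Against this, the forecaster argued that the cyano group on C4 would make the diene a poorer electron donor. It expected the new quaternary centre at C4 to add a further cost. The forecaster thought the two groups on adjacent carbons an unfavourable arrangement. On balance, the forecaster expected a saddle point somewhat later and higher than for an unsubstituted ring.

And the overall energy? The forecaster reasoned that trading two pi bonds for two sigma bonds would be strongly downhill. It expected the conjugated enone and the rigid skeleton of the product to help further. The forecaster expected some of that to be lost once the cyano group left conjugation with the diene.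

Time to fix the ground rules. The setting, unless another is named: electronic energy, ωB97M-V/def2-TZVP//B3LYP-D3(BJ)/def2-SVP, the gas phase, with a barrier measured from the separated molecules.

How high is the saddle point? The calculation places it at a barrier that comes to 19.3 kcal/mol above the separated molecules, in electronic energy at ωB97M-V/def2-TZVP//B3LYP-D3(BJ)/def2-SVP in the gas phase. On the climb itself, the blind forecast of 21.0 kcal/mol for the barrier in electronic energy above the separated molecules at ωB97M-V/def2-TZVP//B3LYP-D3(BJ)/def2-SVP in the gas phase proved 1.7 kcal/mol too high, which counts as a hit.

From where did you count, though? The two partners also form a complex, a minimum of its own, and that starting point gives a barrier that comes to 26.1 kcal/mol above the complex of the two partners, in electronic energy at ωB97M-V/def2-TZVP//B3LYP-D3(BJ)/def2-SVP in the gas phase. Now compare the two zeros at the level of the geometry. Counted from the complex of the two partners the barrier in electronic energy at B3LYP-D3(BJ)/def2-SVP in the gas phase is 9.1 kcal/mol higher than counted from the separated molecules. The depth of the complex is no sharp number here: in a double-zeta basis close partners borrow each other's basis functions, and that lowers both the complex and the transition state by a few kcal/mol against the separated molecules.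

Next, keep the structures and vary the method alone. With the saddle point and the minima on both sides kept as optimised at B3LYP-D3(BJ)/def2-SVP, the barrier in electronic energy above the separated molecules in the gas phase comes to 10.2 kcal/mol at B3LYP-D3(BJ)/def2-SVP, 8.7 kcal/mol at PBE0-D3(BJ)/def2-SVP, 16.0 kcal/mol at ωB97X-D/def2-SVP, 19.6 kcal/mol at ωB97X-D/def2-TZVP and 19.3 kcal/mol at ωB97M-V/def2-TZVP. What does each move away from the geometry's own level amount to? Take them one at a time. First, from B3LYP-D3(BJ)/def2-SVP to PBE0-D3(BJ)/def2-SVP//B3LYP-D3(BJ)/def2-SVP the barrier, counted from the separated molecules, falls by 1.5 kcal/mol; both barriers are in electronic energy in the gas phase. Then, from B3LYP-D3(BJ)/def2-SVP to ωB97X-D/def2-SVP//B3LYP-D3(BJ)/def2-SVP the barrier, counted from the separated molecules, rises by 5.8 kcal/mol; both barriers are in electronic energy in the gas phase. Finally, from B3LYP-D3(BJ)/def2-SVP to ωB97X-D/def2-TZVP//B3LYP-D3(BJ)/def2-SVP the barrier, counted from the separated molecules, rises by 9.4 kcal/mol; both barriers are in electronic energy in the gas phase.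

What about a medium around the molecules? Two continuum settings answer that. In the first, the barrier, counted from the separated molecules, moves by 0.7 kcal/mol on the way from the gas phase into a conductor-like polarizable continuum model of acetonitrile, at B3LYP-D3(BJ)/def2-SVP, in electronic energy: the two values count as about the same. In the second, the barrier, counted from the separated molecules, moves by 0.6 kcal/mol on the way from the gas phase into a conductor-like polarizable continuum model of toluene, at B3LYP-D3(BJ)/def2-SVP, in electronic energy: the two values count as about the same.

Where does the step lead? The path ends with a -42.3 kcal/mol reaction energy between the minima at the two ends of the path, in electronic energy at ωB97M-V/def2-TZVP//B3LYP-D3(BJ)/def2-SVP in the gas phase. The calculation also finds a -38.8 kcal/mol reaction energy between the minima at the two ends of the path, in electronic energy at B3LYP-D3(BJ)/def2-SVP in the gas phase. The two sides show a -49.5 kcal/mol reaction energy between the separate, relaxed molecules of the two sides, in electronic energy at ωB97M-V/def2-TZVP//B3LYP-D3(BJ)/def2-SVP in the gas phase. The blind forecast of -36.0 kcal/mol for the reaction energy in electronic energy between the separate, relaxed molecules of the two sides at ωB97M-V/def2-TZVP//B3LYP-D3(BJ)/def2-SVP in the gas phase proved 13.5 kcal/mol too high.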